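`Cl[C:5]#[N+:7][N-:9]c1ccccc1.C[C:4]#[C:1]c1ccoc1>>C[c:4]1[c:5](Cl)[n:7][n:9](-c2ccccc2)[c:1]1-c1ccoc1`

`c1ccc([N-:9][N+:7]#[CH:5])cc1.C[C:4]#[C:1]c1ccoc1>>C[c:4]1[cH:5][n:7][n:9](-c2ccccc2)[c:1]1-c1ccoc1`

One class holds both reactions shown: taken from left to right as drawn, either one is a 1,3-dipolar cycloaddition of a nitrile imine to an alkyne.

In the chloro member and the hydrogen member alike, the left-hand side holds two molecules: a nitrile imine, with C5, N7 and N9 in a chain, and an alkyne, with C4 and C1 as its triple-bonded carbons. A phenyl group is on N9, a methyl group on C4 and a furan ring on C1, on both sides of both reactions. The right-hand side holds one molecule, a pyrazole, whose ring of five atoms runs C1, N9, N7, C5, C4 and closes back on C1. The new bonds on the right-hand side are C5-C4 and N9-C1. The triple bonds C5-N7 and C4-C1 are gone, though each of these atom pairs remains joined within the ring; gone as well are the formal positive charge on N7 and the formal negative charge on N9. The one group that is changed is the substituent on C5: a chlorine atom in the chloro member, a hydrogen atom in the hydrogen member. On the left-hand side that group is on the carbon end of the nitrile imine; on the right-hand side it is on the same atom, now a ring carbon between N7 and C4. On both sides, then, it is bonded directly to an atom whose bonds change.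

Two reaction energies within 1.0 kcal/mol of each other are too close to call; otherwise the more negative one is named as the lower; the structures of reactants and products were optimised once, at B3LYP-D3(BJ)/def2-SVP, and both levels use them; the four reaction energies are electronic energies, computed for the gas phase; both reaction energies are defined alike: the difference between the separate, relaxed molecules of the two sides, with the left-hand side subtracted.

Taken at B3LYP/def2-SVP, the reaction energy is -98.2 kcal/mol in the chloro member's case and -92.7 kcal/mol in the hydrogen member's; the two differ by 5.5 kcal/mol, with the chloro member the lower.

For the reaction energy at B3LYP-D3(BJ)/def2-SVP the calculation returns -109.6 kcal/mol for the chloro member and -103.1 kcal/mol for the hydrogen member; the difference comes to 6.5 kcal/mol, and the lower value belongs to the chloro member.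

Run the hydrogen member's reaction forwards and the chloro member's backwards, on paper: the energy of that exchange is the hydrogen member's reaction energy less the chloro member's.

Putting B3LYP-D3(BJ)/def2-SVP in place of B3LYP/def2-SVP shifts the chloro member's reaction energy by -11.4 kcal/mol and the hydrogen member's by -10.4 kcal/mol; with its sign, the difference is +5.5 kcal/mol before and +6.5 kcal/mol after the change, 1.0 kcal/mol apart.

From 136 reactions of this class 114 pairs were formed and counted: by size, reaction energies shift by 7.9 kcal/mol in the median and differences change by 0.5 kcal/mol; eight in ten differences change by no more than 1.4 kcal/mol; a lower member is named at B3LYP/def2-SVP in 94 pairs; at B3LYP-D3(BJ)/def2-SVP that member stays lower in 85, gives way in none, and the call is too close in 9; this pair was itself counted.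

If the pair is a new one of this class, the difference at B3LYP/def2-SVP serves as the estimate at B3LYP-D3(BJ)/def2-SVP, to within 1.4 kcal/mol eight times out of ten; of the 94 ranked pairs the ranking survives in 85; for a single reaction energy the median shift is 7.9 kcal/mol, two times the difference's 0.5 kcal/mol or more; agreement between the two settings is counted; the accuracy of either level is a separate matter.

For this pair the rule is off by 1.0 kcal/mol, a miss within the 1.4 kcal/mol that covers eight pairs in ten; the ranking is the same both times: the chloro member lies lower at B3LYP/def2-SVP and at B3LYP-D3(BJ)/def2-SVP.

How often such an estimate holds was counted on some computed cases of the class; for further cases it may hold less often.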